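Look at what the forecaster saw on the board: `C[C:8]1=[CH:4][CH2:5][C:3](c2ccco2)=[CH:7][CH2:9]1>>C[c:8]1[cH:4][cH:5][c:3](-c2ccco2)[cH:7][cH:9]1.[H][H]`. The forecaster thought of the two ring hydrogens H5 and H9 leaving together. The step drawn here, read from left to right, is a loss of dihydrogen from a cyclohexa-1,4-diene to an arene.

Read the drawing with me. The ring has six carbons. C5 carries H5 and C9 carries H9. The methyl group stands on C8 and the furyl group on C3, and each of these carbons is a ring neighbour of a carbon that loses its hydrogen. What must change? H5-C5 and C9-H9 break, and H5-H9 forms as a new bond.

How would you reason from the drawing alone? The forecaster reasoned that six electrons would move in a cycle with no radical intermediate. It argued that the two hydrogens would have to bend toward each other while both carbon-hydrogen bonds stretched. The forecaster concluded that this distortion would make the step costly. The forecaster thought the gain from the new arene ring would arrive only once dihydrogen was nearly formed.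

And the two groups? The forecaster expected the furyl group to add a little push by extending the conjugated system. The methyl group was thought to do the same to a smaller degree. The forecaster judged that the pair would trim the barrier of the parent ring only slightly.

The forecaster pictured the saddle point next. It reasoned that H5-C5 would be clearly stretched there. It reasoned that H5-H9 would be well developed but still longer than in free dihydrogen. The forecaster judged bond breaking and bond forming to be balanced, and it concluded that the transition state would be central.

So how high is the climb? Energies are given in electronic energy at ωB97X-D/def2-SVP//B3LYP-D3(BJ)/def2-SVP in the gas phase and a barrier is counted from the minimum at the reactant end of the path, unless something else is named. In the calculation, one set of structures, the saddle point and the minima on both sides as optimised at B3LYP-D3(BJ)/def2-SVP, gives a barrier in electronic energy above the minimum at the reactant end of the path in the gas phase of 46.6 kcal/mol at B3LYP-D3(BJ)/def2-SVP, 51.6 kcal/mol at B3LYP/6-31G(d), 46.5 kcal/mol at PBE0-D3(BJ)/def2-TZVP, 51.9 kcal/mol at ωB97X-D/def2-TZVP and 51.6 kcal/mol at ωB97X-D/def2-SVP. The blind forecast of 42.0 kcal/mol for the barrier in electronic energy above the minimum at the reactant end of the path at ωB97X-D/def2-SVP//B3LYP-D3(BJ)/def2-SVP in the gas phase was 9.6 kcal/mol too low. The step as a whole carries a reaction energy of 2.8 kcal/mol in electronic energy between the minima at the two ends of the path at ωB97X-D/def2-SVP//B3LYP-D3(BJ)/def2-SVP in the gas phase.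

Now the geometry, bond by bond. What happens to H5-C5? The optimised reactant has H5-C5 measuring 1.11 Å at the reactant end of the path. The saddle point has H5-C5 measuring 1.50 Å at the transition state. On this distance, the forecast of 1.48 Å for H5-C5 was 0.02 Å too short, which counts as a hit.

And C9-H9? You see C9-H9 measuring 1.11 Å at the reactant end of the path, and then C9-H9 measuring 1.51 Å at the transition state. Set the two breaking bonds side by side: H5-C5 at the transition state, 1.50 Å, and C9-H9, 1.51 Å, are about the same.

For the forming bond, the end of the path has H5-H9 measuring 0.76 Å at the product end of the path. Back at the saddle point you find H5-H9 measuring 1.03 Å at the transition state. The forecast of 1.00 Å for H5-H9 was 0.03 Å too short, which counts as a hit.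

Lengths are one way of reading the saddle point, and here is another. By bond order is meant the Wiberg bond order in the IAO basis, by charge the IAO charge, at B3LYP-D3(BJ)/def2-SVP. The computed structure carries an H5-H9 bond order of 0.43 at the transition state, an H5-C5 bond order of 0.46 and a C9-H9 bond order of 0.45. Around the ring you find a C4-C8 bond order of 1.67 and a C7-C3 bond order of 1.59. Next to them stand a C5-C4 bond order of 1.19 and a C9-C7 bond order of 1.21.

What do the two departing hydrogens do with their charge? You see H5 with a charge of 0.14 e at the reactant end of the path, and then H5 with a charge of 0.03 e at the transition state. The other one shows H9 with a charge of 0.13 e at the reactant end of the path, and then H9 with a charge of 0.03 e at the transition state.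

Where does the saddle point stand along the path? H5-H9 has covered 42% of the way to its product bond order. For the two breaking bonds, H5-C5 has covered 50% of the way to its product bond order, and C9-H9 has covered 51% of the way to its product bond order. Along the path C9-H9 and H5-C5 change together. Across the whole set, along the path the bonds change in one stage. On average the three forming and breaking bonds stand at 48% of their change in bond order at the transition state. The saddle point has a synchronicity of 0.94 at the transition state. The blind forecast that the transition state would be central holds: this is a central transition state.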